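`C[C:3](c1ccccc1)=[N+:1]=[N-:5].[CH2:8]=[CH2:2]>>C[C@:3]1(c2ccccc2)[N:1]=[N:5][CH2:2][CH2:8]1`

`COC(=O)[C:3](C)=[N+:1]=[N-:5].[CH2:8]=[CH2:2]>>COC(=O)[C@:3]1(C)[N:1]=[N:5][CH2:2][CH2:8]1`

Taken from left to right as drawn, the one reaction is a 1,3-dipolar cycloaddition of a diazo compound to an alkene and so is the other.

The single change between the two structures is the group on C3: a phenyl group in the phenyl member, a methoxycarbonyl group in the methoxycarbonyl member. The left-hand side of each reaction holds two separate molecules. One is the diazo compound, in which C3 also carries a methyl group and is doubly bonded to N1, with the terminal nitrogen N5 beyond it; N1 bears a positive formal charge and N5 a negative one. The other is ethene, with its carbons labelled C8 and C2. The right-hand side of each reaction holds one molecule, a five-membered ring of C3, N1, N5, C2 and C8 that has no formal charges. Two bonds form: C3-C8 joins the diazo carbon to one ethene carbon, and N5-C2 joins the terminal nitrogen to the other. C3-N1 drops to a single bond, and C8-C2 drops to a single bond. On the left-hand side the changed group stands directly on C3, an atom whose bonds change. On the right-hand side it stands on that same atom, now a ring carbon singly bonded to N1 and C8.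

A difference of 1.0 kcal/mol or less is too close to call; above that, the lower reaction energy is the more negative or less positive one; in the solvent model no structure is relaxed again: reactants and products stand as optimised in the gas phase; only the medium changes; the reaction energies stay electronic and at B3LYP-D3(BJ)/def2-SVP; for both members the reaction energy is taken between the separate, relaxed molecules of the two sides, right-hand side less left-hand side.

Taken in the gas phase, the reaction energy is -31.1 kcal/mol in the phenyl member's case and -28.9 kcal/mol in the methoxycarbonyl member's; the difference comes to 2.2 kcal/mol, and the lower value belongs to the phenyl member.

For the reaction energy in a conductor-like polarizable continuum model of toluene the calculation returns -31.9 kcal/mol for the phenyl member and -30.0 kcal/mol for the methoxycarbonyl member, so that the phenyl member lies 1.9 kcal/mol lower.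

The methoxycarbonyl member's reaction energy less the phenyl member's equals the energy of an exchange on paper, in which the methoxycarbonyl member's reaction runs forwards and the phenyl member's backwards.

The shifts from the gas phase to the conductor-like model of toluene are -0.8 kcal/mol (the phenyl member) and -1.1 kcal/mol (the methoxycarbonyl member); the difference was +2.2 kcal/mol and becomes +1.9 kcal/mol: a change of 0.3 kcal/mol.

For this class the count runs over 132 pairs, which draw on 150 reactions: by size, reaction energies shift by 0.9 kcal/mol in the median and differences change by 0.3 kcal/mol; eight in ten differences change by no more than 0.7 kcal/mol; a lower member can be named in the gas phase in 92 pairs: in the conductor-like model of toluene the same member is lower in 88, the other in none, and the call is too close in 4; that count includes this pair.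

For a pair of the class that was not counted, the difference in the conductor-like model of toluene can be put equal to the one in the gas phase, a rule that is off by 0.7 kcal/mol or less eight times out of ten; the ranking is kept in 88 of 92 ranked pairs; one reaction energy alone shifts by 0.9 kcal/mol in the median, at least double the 0.3 kcal/mol of a difference; whether the continuum model is right in itself, these counts do not say.

Carried over unchanged, this pair's difference would be off by 0.3 kcal/mol, within the 0.7 kcal/mol allowed; the phenyl member stays the lower member, in the gas phase and in the conductor-like model of toluene.

How often such an estimate holds was counted on some computed cases of the class; for further cases it may hold less often.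

B3LYP-D3(BJ)/def2-SVP puts the gas-phase reaction energies too high: on the same geometries ωB97M-V/def2-TZVP gives -38.3 kcal/mol for the phenyl member and -35.0 kcal/mol for the methoxycarbonyl member.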